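Question: how high is the barrier for the addition of `[NH2:1]/[CH:2]=[N:9]/N` to `[H]/[N:6]=[CH:5]/C(=O)O`, and how far does that number differ from level to level?

Answer: at the saddle point the reacting atoms form a ring of six: N1, C2, N9, C5, N6 and H1. In `[H]/[N:6]=[CH:5]/C(=O)O`, N6 is doubly bonded to C5, which carries the carboxylic acid group. In `[NH2:1]/[CH:2]=[N:9]/N`, N9 carries an amino group and is doubly bonded to C2, and C2 also carries N1, the nitrogen that holds H1. Two bonds form, C5-N9 and N6-H1, and one breaks, N1-H1. C5-N6 drops to a single bond, C2-N9 drops to a single bond, and N1-C2 rises to a double bond. The result is `[H]/[N:1]=[CH:2]/[N:9](N)[CH:5]([NH2:6])C(=O)O`, with the former H1 now on N6.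

The saddle point and the minima on both sides were optimised at B3LYP-D3(BJ)/def2-SVP in the gas phase; every other level here is a single point on those structures. Three questions are open. How high is the barrier at the level of the geometry? What does the dispersion term contribute to it? What does a level with a different functional and basis set give?

What follows is electronic energy at B3LYP-D3(BJ)/def2-SVP in the gas phase wherever nothing else is named, with each barrier counted from the separated molecules. For this step the calculation gives a barrier in electronic energy above the separated molecules at B3LYP-D3(BJ)/def2-SVP in the gas phase that comes to 6.1 kcal/mol. The same structures show a barrier in electronic energy above the separated molecules at B3LYP/def2-SVP//B3LYP-D3(BJ)/def2-SVP in the gas phase that comes to 12.2 kcal/mol. On the dispersion term itself, at B3LYP-D3(BJ)/def2-SVP, in electronic energy, the D3(BJ) dispersion term lowers the barrier, counted from the separated molecules, by 6.1 kcal/mol. For the third level, the single point on these structures yields a barrier in electronic energy above the separated molecules at M06-2X/def2-TZVP//B3LYP-D3(BJ)/def2-SVP in the gas phase that comes to 11.7 kcal/mol. Going from B3LYP-D3(BJ)/def2-SVP to M06-2X/def2-TZVP//B3LYP-D3(BJ)/def2-SVP, in electronic energy in the gas phase, raises the barrier, counted from the separated molecules, by 5.6 kcal/mol.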